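Both reactions move one hydrogen between neighbouring ring carbons of a five-membered ring that holds one nitrogen. In the methyl member, `C[c:5]1[cH:7]cc[nH:9]1>>C[C@H:5]1[C-:7]=C[CH+][NH:9]1`, the reactant `C[c:5]1[cH:7]cc[nH:9]1` carries a methyl group on C5, the carbon bonded to N9. In the hydrogen member, `c1c[nH:9][cH:5][cH:7]1>>C1=[C-:7][CH2:5][NH:9][CH+]1`, the reactant `c1[cH:7][cH:5][nH:9]c1` has a hydrogen at that place. H7 starts on C7, the ring neighbour of C5. The C7-H7 bond breaks and the C5-H7 bond forms, and the three reacting atoms make a ring of three at the transition state. The varied group therefore sits on the atom that receives H7 and next to the atom that gives it up. As drawn, the product has a C5 with four single bonds, a negative formal charge on C7 and a positive formal charge on the carbon on the other side of N9.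

The forecaster reasoned that the methyl group and the arriving hydrogen would compete for room on the same carbon as it turns tetrahedral. It also expected an alkyl group beside the negative charge growing on C7 to be a slight penalty. Both effects were expected to point one way, and the forecaster concluded that the hydrogen member would have the easier climb.

On the energies, what follows is electronic energy at ωB97M-V/def2-TZVP on geometries from B3LYP-D3(BJ)/def2-SVP in the gas phase wherever nothing else is named, with each barrier counted from the minimum at the reactant end of the path. For the two climbs the calculation finds that the barrier in electronic energy above the minimum at the reactant end of the path at ωB97M-V/def2-TZVP//B3LYP-D3(BJ)/def2-SVP in the gas phase of the methyl member and that of the hydrogen member lie 0.7 kcal/mol apart, which counts as about the same. On the forecast: the blind forecast that the hydrogen member would have the lower barrier does not hold: the barrier in electronic energy above the minimum at the reactant end of the path at ωB97M-V/def2-TZVP//B3LYP-D3(BJ)/def2-SVP in the gas phase for the hydrogen member, 73.5 kcal/mol, and that for the methyl member, 72.8 kcal/mol, are about the same.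

The transition states are taken next, and by bond order is meant the Wiberg bond order in the IAO basis, by charge the IAO charge, at B3LYP-D3(BJ)/def2-SVP. C5 bears the varied group. Its charge is the natural thing to ask about, and the calculation gives that the charge on C5 at the transition state of the hydrogen member, -0.12 e, is more negative than that at the transition state of the methyl member, 0.04 e. For the other quantities, the two members are about the same in the share of its change in bond order that C5-H7 has made, the share of its change in bond order that C7-H7 has made, the charge on H7 and the charge on C7, all at the transition state. On the two bonds to H7, C7-H7 and C5-H7 are about equally far along at the transition state of the methyl member. Likewise, at the transition state of the hydrogen member, C7-H7 and C5-H7 are about equally far along. As for the place on the path, the transition state is late in both members. For the end of the step the calculation gives that the reaction energy in electronic energy between the minima at the two ends of the path at ωB97M-V/def2-TZVP//B3LYP-D3(BJ)/def2-SVP in the gas phase for the hydrogen member, 64.1 kcal/mol, and that for the methyl member, 65.0 kcal/mol, are about the same. The geometry's own level yields a barrier for the methyl member of 76.4 kcal/mol in electronic energy above the minimum at the reactant end of the path at B3LYP-D3(BJ)/def2-SVP in the gas phase. It also yields a barrier for the hydrogen member of 76.8 kcal/mol in electronic energy above the minimum at the reactant end of the path at B3LYP-D3(BJ)/def2-SVP in the gas phase.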